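How high is the barrier here? I turn to the drawing, which pairs an iron dihydride with a ring ketone.

`CC(=O)O[C@H]1/C(C)=C\[C@@]2(C)C(=CC(=O)C[C@@H]2C)CC[C:4]1=[O:3].[FeH2:5]<-1<-2(<-[C-]#[O+])<-[P](C)(CC[NH:8]1CC[P:2]2(C)C)C>>CC(=O)O[C@H]1/C(C)=C\[C@@]2(C)C(=CC(=O)C[C@@H]2C)CC[C@@H:4]1[O-:3].[FeH+:5]<-1<-2(<-[C-]#[O+])<-[P](C)(CC[NH:8]1CC[P:2]2(C)C)C`

The origin of the coordinates and energies is a neural network potential, OrbMol v2. I read the metal first. Fe5 carries H5a and H5b. At the start Fe5 bears carbon monoxide and an amine pincer with two dimethylphosphino arms. On the other partner O3 sits on C4 as a ketone, inside a ring, and the ring carbon beside C4 carries an acetoxy group. As drawn, C4-H5a forms while Fe5-H5a breaks. As drawn, the step is a hydride transfer from iron to a carbonyl carbon, which gives an ion pair. H8 sits on N8, in the backbone of the pincer. I keep an eye on that proton.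

The forecaster was given the drawing, the kind of step, the method and a note on the starting form, but no number. The forecaster read the two hydrides on Fe5 as lying opposite each other, each loosening the other, and took H5a to be strongly hydridic. It judged the electron-rich phosphine arms, with their small methyl groups, to push density onto the metal and leave the approach open, while the single carbon monoxide withdrew too little to undo this, and the hydride looked ready to leave with no ligand lost first. At C4 it saw a ketone sharpened by the neighbouring oxygen-bearing carbon, at a small cost from the ring and the alkene limiting the approach. It made H8 on N8 the key helper, holding O3 as charge built there, and on that ground it put the barrier low. Charge separation in the gas phase looked expensive, yet the ions stayed in contact, with the alkoxide held by the amine proton and drawn to the cationic iron at its vacant site, and it settled on a mildly uphill step. It reasoned that the saddle point lay midway or slightly late, with Fe5-H5a stretched and H5a well on its way to C4.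

Now I open the calculation. At the start the two drawn molecules form a single complex. All three points were computed with paired spins, as a singlet. OrbMol v2 approximates ωB97M-V/def2-TZVPD, and a small network taught at this level on similar steps corrected its electronic energies. Zero-point energy is left out of the electronic energies, and a hydrogen moves in this step. Gas-phase electronic energy is meant, measured from the starting minimum. The step takes a climb of 3.7 kcal/mol to the saddle point. Only one starting arrangement and conformer of the partners was followed. The guess for the barrier, 10.0 kcal/mol, came out 6.3 kcal/mol too high. The end lies 1.6 kcal/mol below the start. For the end minus the start the forecast came to 5.0 kcal/mol, 6.6 kcal/mol too high.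

I go to the geometry now. C4-H5a is 1.65 Å at the saddle point. On C4-H5a at the transition state the forecaster named 1.60 Å, which is 0.05 Å too short. Fe5-H5a is 1.65 Å in the transition state. On Fe5-H5a in the transition structure the forecaster named 1.70 Å, which is 0.05 Å too long. I check the helper. At the transition state O3···H8 comes to 1.92 Å, and N8-H8 is 1.02 Å at the transition state. At the transition state O3-C4 measures 1.24 Å. I check the metal as well. At the transition state Fe5-H5b comes to 1.54 Å, and Fe5-N8 is 2.08 Å at the saddle point. At the transition state Fe5-P2 is 2.18 Å.

I go on to the end of the step. The step ends at an ion pair, in which O3 is held by H8 on N8. At the end H5a still bridges to Fe5, a contact that is not drawn. Bond lengths at the start and the end are left out, as too few were checked. Only this one step of the cycle was computed.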